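Let us put the step on the board and take it slowly: `N#Cc1ccc([N:6]=[N+:9]=[N-:2])cc1.O=[N+]([O-])[CH:3]=[CH2:7]>>N#Cc1ccc([N:6]2[N:9]=[N:2][CH2:7][C@@H:3]2[N+](=O)[O-])cc1`. The forecaster thought first of the aryl ring on the azide, and it reasoned that the para cyano group would weaken the azide's nucleophilicity. It expected that to make the climb a bit harder.

Let us read the drawing before going on. N6 carries the aryl ring, with the cyano group para to the azide, and the chain runs through N9 to the terminal N2. C3 carries the nitro group, and C7 is the methylene end of the alkene. Two bonds form, N6-C3 and N2-C7. C3-C7 drops to a single bond, and N6-N9 drops to a single bond as well. The product holds a five-membered ring of N6, N9, N2, C7 and C3, with the aryl ring on N6 and the nitro group on C3. The step drawn here, read from left to right, is a 1,3-dipolar cycloaddition of an azide to an alkene. Partner A is `N#Cc1ccc([N:6]=[N+:9]=[N-:2])cc1`, which bears N2, N6 and N9, and partner B is `[CH2:7]=[CH:3][N+](=O)[O-]`, which bears C3 and C7.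

Back to the forecaster, then. It thought of the nitro-bearing alkene as one of the most activated dipolarophiles. It expected that activation to keep the climb in check despite the cyano group. The forecaster expected N2-C7 to be the shorter and more developed bond at the transition state, with N6-C3 the longer one. It reasoned that C7 was the most electrophilic carbon and that the terminal nitrogen N2 was the most electrophilic nitrogen. The forecaster concluded that the ring closure should release energy, and it judged that the transition state should therefore be early.

We now leave all that on the left of the board and turn to the calculation, one question at a time. Before we write down any energy, we fix our terms: here the level is ωB97M-V/def2-TZVP//B3LYP-D3(BJ)/def2-SVP in the gas phase, energies are told in electronic energy and a barrier is measured from the separated molecules, save where something else is named. We begin with the saddle point itself, which carries a single imaginary frequency of 415i cm-1. The path has a single stage.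

How long are the two forming contacts? At the nitro-bearing carbon, the optimised structure has an N6-C3 distance of 2.17 Å at the transition state. The forecast of 2.45 Å for N6-C3 turned out 0.28 Å too long. At the methylene end, the same structure has an N2-C7 distance of 1.98 Å. The forecast of 2.15 Å for N2-C7 turned out 0.17 Å too long. For scale, the closed ring carries an N6-C3 distance of 1.43 Å at the product end of the path and an N2-C7 distance of 1.47 Å.

Charges are IAO charges and bond orders are Wiberg bond orders in the IAO basis, at B3LYP-D3(BJ)/def2-SVP. The saddle point carries N6-C3 with a bond order of 0.31 at the transition state and N2-C7 with a bond order of 0.46. Among the bonds of the two starting molecules we find N6-N9 with a bond order of 1.39 and C3-C7 with a bond order of 1.46. N6-C3 has made 30% of its change in bond order, and N2-C7 has made 46% of its change in bond order. The two forming bonds have made 38% of their change in bond order on average. The blind forecast that the transition state would be early holds: the transition state is early.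

How do the frontier orbitals of the two partners pair up? The gap from the HOMO of partner B to the LUMO of partner A at B3LYP-D3(BJ)/def2-SVP, 6.1 eV, is larger than the gap from the HOMO of partner A to the LUMO of partner B at B3LYP-D3(BJ)/def2-SVP, 4.2 eV. Charge moves as well: partner A has given up 0.03 e of charge at the transition state, and partner B has taken up 0.03 e of charge at the transition state.

What does it cost to bring each partner to its geometry at the saddle point? The electronic distortion energy of partner B at B3LYP-D3(BJ)/def2-SVP in the gas phase, 8.3 kcal/mol, is smaller than that of partner A, 23.3 kcal/mol. Against that cost stands an electronic interaction energy of -20.9 kcal/mol between the two distorted partners at the transition state at B3LYP-D3(BJ)/def2-SVP in the gas phase. The 23.3 kcal/mol of electronic energy to distort partner A, the 8.3 kcal/mol of electronic energy to distort partner B and the electronic interaction energy of -20.9 kcal/mol between them add up to the barrier of 10.7 kcal/mol in electronic energy above the separated molecules at B3LYP-D3(BJ)/def2-SVP in the gas phase.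

From the starting molecules to the closed ring, the calculation gives a -31.7 kcal/mol reaction energy at ωB97M-V/def2-TZVP//B3LYP-D3(BJ)/def2-SVP in the gas phase, in electronic energy, between the separate, relaxed molecules of the two sides. The last number on the board is a 17.1 kcal/mol barrier at ωB97M-V/def2-TZVP//B3LYP-D3(BJ)/def2-SVP in the gas phase, in electronic energy, above the separated molecules. The blind forecast of 19.5 kcal/mol for the barrier in electronic energy above the separated molecules at ωB97M-V/def2-TZVP//B3LYP-D3(BJ)/def2-SVP in the gas phase turned out 2.4 kcal/mol too high.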